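`Br/[CH:2]=[CH:6]/[O:1][CH2:7][C:4]#[CH:3]`

Notes to self, reading the drawing before touching any numbers. Bromine sits on C2, and C2 is double-bonded to C6. C6 carries the ether oxygen O1, and O1 is tied to the methylene carbon C7. C7 carries the alkyne, with C4 as the inner alkyne carbon and C3 as the terminal one bearing a single hydrogen.

The whole step: `Br/[CH:2]=[CH:6]/[O:1][CH2:7][C:4]#[CH:3]>>Br[C@H:2]([CH:3]=[C:4]=[CH2:7])[CH:6]=[O:1]`.

The step drawn here, read from left to right, is a propargyl Claisen-type [3,3]-sigmatropic rearrangement to an allene.

C2-C3 forms and O1-C7 breaks, and the reacting atoms O1, C6, C2, C3, C4 and C7 make a ring of six atoms at the transition state. As drawn, C6-O1 rises to a double bond, C2-C6 drops to a single bond, C3-C4 drops from a triple to a double bond, and C7-C4 rises to a double bond. On the right-hand side, C2 holds the bromine, C6 and C3. C6 and O1 are now an aldehyde group, and C3, C4 and C7 are an allene with C7 as its methylene end.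

One would expect all the electrons to move around one cyclic loop through a single transition state. No intermediate should appear, so the path should run in one stage. The forecaster reasoned that the oxygen would be good at carrying negative charge and that the propargyl fragment would gain stabilization as it departs. Breaking of O1-C7 should therefore lead, and formation of C2-C3 should lag. The forecaster expected the terminal alkyne to pay a small extra cost in bending toward an allene. That cost should go onto the barrier of a neutral molecule shifting in one concerted move. The forecaster expected the new carbonyl to make up for the lost alkyne, so the transition state should lie roughly midway. The ring would then be partly formed and the ether bond partly broken there.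

Now the path, from the reactant end. Unless something else is named, an energy here is an electronic energy at B3LYP-D3(BJ)/def2-SVP in the gas phase, and a barrier is counted from the minimum at the reactant end of the path. By bond order is meant the Wiberg bond order in the IAO basis.

The two bonds to watch are C2-C3 and O1-C7: 23% into the stretch of the path in which the bonds change, the electronic energy at B3LYP-D3(BJ)/def2-SVP in the gas phase stands at 21.5 kcal/mol above the minimum at the reactant end of the path; C2-C3 is 2.36 Å long (bond order 0.16), O1-C7 is 1.64 Å long (0.72).

Where does the transition state lie? The transition state lies at 37% of the stretch of the path in which the bonds change. For the height of that saddle point, the calculation gives a barrier in electronic energy above the minimum at the reactant end of the path at ωB97M-V/def2-TZVP//B3LYP-D3(BJ)/def2-SVP in the gas phase that comes to 29.6 kcal/mol. Next to it stands a barrier in electronic energy above the minimum at the reactant end of the path at B3LYP-D3(BJ)/def2-SVP in the gas phase that comes to 24.9 kcal/mol. The blind forecast of 30.0 kcal/mol for the barrier in electronic energy above the minimum at the reactant end of the path at B3LYP-D3(BJ)/def2-SVP in the gas phase lies 5.1 kcal/mol over the calculated value. On its position, the blind forecast that the transition state would be central does not hold: the two forming and breaking bonds have made 38% of their change in bond order at the transition state, on average: by that measure (under 40% early, over 60% late) it is early; where it lies on the way, in per cent of the stretch, is another measure.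

Do the two bonds change in one go or one after the other? The blind forecast that O1-C7 would change before C2-C3 along the path has the numbers leaning its way: they put O1-C7 ahead, though not by enough on every measure for a firm call. Bond by bond, O1-C7 reaches half of its change at 40% of the stretch of the path in which the bonds change, and C2-C3 reaches half of its change at 50% of that stretch. The blind forecast that the path would run in one stage holds: the path runs in one stage.

Past the saddle point, back to C2-C3 and O1-C7: 74% into the stretch of the path in which the bonds change, the electronic energy at B3LYP-D3(BJ)/def2-SVP in the gas phase stands at 4.5 kcal/mol above the minimum at the reactant end of the path; C2-C3 is 1.76 Å long (bond order 0.82), O1-C7 is 2.18 Å long (0.11). At 74% of that stretch the path is not yet at its end: the energy there lies 31.3 kcal/mol above the minimum at the product end of the path. The step has a -26.8 kcal/mol reaction energy in electronic energy between the minima at the two ends of the path at B3LYP-D3(BJ)/def2-SVP in the gas phase.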